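What does each molecule of this step carry at its reacting atoms, and which bonds are new on the product side?

The pyrone `O=c1o[cH:1][cH:7][cH:3][c:6]1C(F)(F)F` carries a trifluoromethyl group on C6, and C6 stands next to the ring carbonyl carbon; C1 bears one hydrogen and is bonded to the ring oxygen. The alkyne `c1coc([C:5]#[CH:9])c1` carries a furan ring on C5 and one hydrogen on C9. The single product is `O=C1O[C@H:1]2[CH:7]=[CH:3][C@:6]1(C(F)(F)F)[C:5](c1ccco1)=[CH:9]2`.

The step drawn here, read from left to right, is a Diels-Alder reaction of a 2-pyrone with an alkyne.

The two new bonds are C6-C5 and C1-C9, each joining a carbon of the pyrone to a carbon of the alkyne. No bond between two atoms is lost outright. Written with alternating bonds, the pyrone has its carbon-carbon double bonds at C7-C1 and C6-C3. On the product side, C7-C1 drops to a single bond, C6-C3 drops to a single bond and C3-C7 rises to a double bond. C5-C9, a triple bond on the left, is a double bond on the right. The product is bicyclic, with C1 and C6 as its bridgehead atoms. Three bridges of two atoms each link them: the ring oxygen with the carbonyl carbon, C7 with C3, and C9 with C5. C6 has four carbon neighbours: C3, C5, the carbonyl carbon and the carbon of the trifluoromethyl group. C1 has the ring oxygen, C7, C9 and its hydrogen as neighbours.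

Electronic energies in the gas phase are used throughout; both levels are run on one set of geometries, from B3LYP-D3(BJ)/def2-SVP; reaction energies are differences between the separate, relaxed molecules of the two sides.

This step's reaction energy is -32.8 kcal/mol at M06-2X/def2-TZVP and -37.7 kcal/mol at ωB97M-V/def2-TZVP: the reaction energy shifts by -4.9 kcal/mol.

Among the 389 steps counted for this class, the shift has a median of -4.9 kcal/mol, eight of ten from -5.9 kcal/mol to -4.3 kcal/mol; this step is among those counted and lies inside that span.

For a further step of this class, its reaction energy at M06-2X/def2-TZVP less 4.9 kcal/mol stands for the one at ωB97M-V/def2-TZVP, usually to within 1.0 kcal/mol, that span's farthest reach from its median; it is the shift's spread that the margin measures: how near either level comes to the true value is another matter.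

On this step -32.8 kcal/mol less 4.9 kcal/mol gives -37.7 kcal/mol, which is the value computed at ωB97M-V/def2-TZVP to the tenth.

How often such an estimate holds was counted on some computed cases of the class; for further cases it may hold less often.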